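The two reactants are `C/[CH:9]=[CH:1]/N` and `C=[CH:8][NH:5]C`, and the product is the single molecule `C=[CH:8][C@H:9](C)[C@H:1](N)[NH:5]C`. In the first reactant C9 and C1 are joined by a double bond; C9 bears a methyl group and C1 bears an amino group. In the second reactant N5 bears a methyl group and a hydrogen, and it is bonded to C8, which is one end of a vinyl group whose other end is a terminal methylene. Setting the reactants beside the product shows what has to change. C8-C9 forms and N5-C1 forms, whereas N5-C8 breaks. C1-C9 drops to a single bond. The double bond from C8 to the terminal methylene is drawn the same on both sides, so the vinyl group is handed from nitrogen to carbon through C8 itself. The four reacting atoms N5, C8, C9 and C1 form a ring of four atoms at the transition state.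

What would one expect from the structures alone? The forecaster reasoned that C9 should be made nucleophilic by the amino group on C1, so that attack of C9 on C8 should be the natural flow of electron density. The forecaster thought that the same amino group would stabilise partial positive charge on C1 while N5 arrived late. It therefore expected C8-C9 to be the more advanced of the two forming bonds and the shorter one, with N5-C1 expected somewhat longer. On the barrier, the forecaster argued that a four-centre transfer of a single bond across a double bond should be electronically disfavoured, and that two strong bonds would have to be largely broken before the new ones form. The forecaster thought that the second reactant would also give up its own conjugation at the transition state, which should add to the cost. The barrier was expected to lie beyond the range of ordinary cycloadditions.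

The geometry of the saddle point comes next. The calculation gives lengths of 1.69 Å for C8-C9 and 1.98 Å for N5-C1 and 1.53 Å for N5-C8 at the transition state. For the carbon-carbon distance, the forecast of 2.05 Å for C8-C9 is 0.36 Å longer than the calculated value. For the nitrogen-carbon distance, the forecast of 2.15 Å for N5-C1 is 0.17 Å longer than the calculated value.

How far has each bond come? A word on definitions is needed: bond orders are Wiberg bond orders in the IAO basis and charges are IAO charges, at B3LYP-D3(BJ)/def2-SVP on the data set's geometries. The calculation gives a bond order of 0.76 for C8-C9 at the transition state and a bond order of 0.43 for N5-C1. The breaking bond shows a bond order of 0.87 for N5-C8, and the former double bond shows a bond order of 1.07 for C1-C9. In shares of the whole change, C8-C9 stands at 75% of its change in bond order, and N5-C1 stands at 43% of its change in bond order. For the breaking bond, N5-C8 stands at 25% of its change in bond order. The forecaster's guess that the old bonds would be largely broken before the new ones form does not hold for N5-C8, which lags behind both forming bonds. On the two forming bonds: the blind forecast that C8-C9 would be further along than N5-C1 at the transition state holds: C8-C9 is further along than N5-C1 at the transition state. Averaged over the ring, the three forming and breaking bonds have made 48% of their change in bond order on average at the transition state, and this is a central transition state. The unevenness among the bonds is expressed by a synchronicity of 0.72 at the transition state.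

Where does the charge sit in the ring? The calculation finds a charge of -0.17 e on C9 at the transition state and a charge of 0.07 e on C1, beside a charge of -0.28 e on N5.

Only now do the energies come in, and their convention is this: what follows is electronic energy at B3LYP-D3/TZVP in the gas phase wherever nothing else is named, with each barrier counted from the separate reactants, each as the data set optimised it on its own. The RGD1 data set reports no path followed from this saddle point at a DFT level; it assigned the saddle point to this reaction with a trained classifier; the energies, at B3LYP-D3/TZVP, are the set's own, and the bond orders and charges are ours, at B3LYP-D3(BJ)/def2-SVP on the set's geometries. The calculation gives a 58.7 kcal/mol barrier in electronic energy at B3LYP-D3/TZVP in the gas phase (above the separate reactants, each as the data set optimised it on its own). On this height: the blind forecast of 52.0 kcal/mol for the barrier in electronic energy at B3LYP-D3/TZVP in the gas phase (above the separate reactants, each as the data set optimised it on its own) lies 6.7 kcal/mol under the calculated value. Comparing the two sides, the calculation finds a reaction energy in electronic energy at B3LYP-D3/TZVP in the gas phase (between the molecules of the two sides, each as the data set optimised it on its own) that comes to -12.0 kcal/mol. For the back reaction the calculation gives a reverse barrier of 70.7 kcal/mol in electronic energy at B3LYP-D3/TZVP in the gas phase (above the product as the data set optimised it on its own).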